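`C[N+:1](C)([CH2:5][CH3:4])[CH-:9][c:3]1cccc(Cl)c1`

Bonds to make and break here: H4-C9, H4-C4 and C5-N1, in the reaction `C[N+:1](C)([CH2:5][CH3:4])[CH-:9][c:3]1cccc(Cl)c1>>[CH2:4]=[CH2:5].C[N:1](C)[CH2:9][c:3]1cccc(Cl)c1`.

The step drawn here, read from left to right, is an alpha',beta elimination of a free ammonium ylide over five centres, the ylide carbon taking the beta hydrogen, giving an alkene and a tertiary amine.

The left side is one molecule, `[CH3:4][CH2:5][N+:1](C)(C)[CH-:9][c:3]1cccc(Cl)c1`, carrying a formal plus charge on N1 and a formal minus charge on C9, with no net charge overall. N1 is a quaternary nitrogen, and C5 is the carbon through which the ethyl group is bonded to it. C4 is the methyl end of that ethyl group, and H4 is one of its three hydrogens. C9 is the ylide carbon: it has one hydrogen and is bonded to C3 of the aryl ring, where the chlorine stands meta to C3.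

The right side is two molecules: ethene, `[CH2:4]=[CH2:5]`, and the amine `C[N:1](C)[CH2:9][c:3]1cccc(Cl)c1`, neither with a formal charge. One bond is new on the product side, H4-C9, and C9 now has two hydrogens. Two bonds are gone. H4-C4 breaks, and C4 becomes a methylene end. C5-N1 breaks, and C5 becomes the other methylene end of ethene. C4-C5 rises to a double bond. N1 is now a neutral tertiary amine nitrogen.

The class is one in which one molecule becomes two; geometries, harmonic frequencies and energies are all computed at B3LYP-D3(BJ)/def2-SVP in the gas phase; a reaction energy here is the product side's energy less the reactant side's, taken between the separate, relaxed molecules of the two sides. This step has an electronic reaction energy of -25.0 kcal/mol; with zero-point energy it stands at -28.4 kcal/mol: a correction of -3.4 kcal/mol. Splitting one molecule into two turns some vibrations into free motion; each vibration holds zero-point energy even at absolute zero, and the product side carries less of that energy. Leaving the class aside and counting all 8,144 computed steps in which one molecule becomes two, none larger than 24 non-hydrogen atoms, -3.8 kcal/mol is the median correction, and from -5.0 kcal/mol to -2.4 kcal/mol lie four in five; where no class is known, take 3.8 kcal/mol off the electronic reaction energy and keep a margin of 1.4 kcal/mol. In this class by itself 34 steps are counted: a median correction of -3.4 kcal/mol, with four in five from -3.7 kcal/mol to -3.0 kcal/mol; the step told here stands inside that range. The reaction energy with zero-point energy of a further step of this class is estimated by its electronic reaction energy less 3.4 kcal/mol, the margin being 0.4 kcal/mol, as far as that range reaches from the median; the two margins come from how far the corrections scatter; the error of the level itself is in neither. This step by the coarser rule: -28.8 kcal/mol, against -28.4 kcal/mol from the calculation, a gap of 0.4 kcal/mol, inside that rule's margin of 1.4 kcal/mol. The class's rule on this step: -25.0 kcal/mol less 3.4 kcal/mol gives -28.4 kcal/mol, which is the computed value to the tenth; here the class's rule comes nearer.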